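What could be seen before any number existed? Only the drawn structures, the bonds that change, and the setting of the calculation; no length, no energy, no bond order. The reaction is `CC(=O)/[CH:6]=[CH:3]/[CH:7]=[CH2:9].C[N:2]=[O:1]>>CC(=O)[C@H:6]1[CH:3]=[CH:7][CH2:9][N:2](C)[O:1]1`, and partner A is `[CH2:9]=[CH:7]/[CH:3]=[CH:6]/C(C)=O`, which bears C3, C6, C7 and C9, and partner B is `C[N:2]=[O:1]`, which bears O1 and N2. C9-N2 forms and C6-O1 forms, so a six-membered ring with nitrogen and oxygen side by side closes. C6 carries the acetyl group; C9 is the unsubstituted methylene end.

From this the forecaster reasoned as follows. It thought that the acetyl group pulls electron density away from C6, and so mistook C9 for the nucleophilic end of the four-carbon chain, although conjugation with the acetyl group makes C9 the electrophilic end. The forecaster judged nitrogen to be the electrophilic atom of the nitroso group, and it expected the bond from nitrogen to C9 to develop ahead of the other. The oxygen's bond to C6 should then be clearly the longer of the two at the saddle point. On the barrier, the forecaster argued that a weak nitrogen-oxygen pi bond makes the nitroso compound reactive, and it expected the climb to stay below that of an ordinary all-carbon cycloaddition. The forecaster thought the reaction strongly exothermic and the forming bonds still long, so the saddle point should lie on the early side.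

What has to be known first is the geometry at the saddle point, where the reacting atoms form a ring of six atoms in an endo arrangement, with the acetyl carbonyl group s-cis to the reacting double bond beside it. The optimised structure has a C9-N2 distance of 1.97 Å at the transition state. On this distance, the forecast of 2.05 Å for C9-N2 came out 0.08 Å too long, which counts as a hit. And the other new bond? There the calculation finds a C6-O1 distance of 2.63 Å. The forecast of 2.40 Å for C6-O1 came out 0.23 Å too short. For scale, the finished ring shows a C9-N2 distance of 1.46 Å at the product end of the path and a C6-O1 distance of 1.44 Å.

Lengths alone do not tell how far a bond has come, and a measure is needed: by bond order is meant the Wiberg bond order in the IAO basis, by charge the IAO charge, at B3LYP-D3(BJ)/def2-SVP. By that measure C9-N2 has made 42% of its change in bond order at the transition state, and C6-O1 has made 12% of its change in bond order. Over both, the two forming bonds have made 27% of their change in bond order on average. As to where the saddle point lies on the path, the blind forecast that the transition state would be early holds: the saddle point is early.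

How high is the climb, and what is it made of? A convention comes before any answer: energies are given in electronic energy at ωB97X-D/def2-TZVP//B3LYP-D3(BJ)/def2-SVP in the gas phase, unless something else is named, and a barrier is counted from the separated molecules. Splitting the climb into its parts, the 11.0 kcal/mol of electronic energy to distort partner A, the 1.7 kcal/mol of electronic energy to distort partner B and the electronic interaction energy of -10.3 kcal/mol between them add up to the barrier of 2.4 kcal/mol in electronic energy above the separated molecules at B3LYP-D3(BJ)/def2-SVP in the gas phase. How does the product side compare with the starting molecules? The computed answer is a reaction energy of -32.0 kcal/mol in electronic energy between the separate, relaxed molecules of the two sides at ωB97X-D/def2-TZVP//B3LYP-D3(BJ)/def2-SVP in the gas phase. A sceptic then asks what the height is at the reference level, and the calculation gives an 11.3 kcal/mol barrier in electronic energy above the separated molecules at ωB97X-D/def2-TZVP//B3LYP-D3(BJ)/def2-SVP in the gas phase. Concerning that height, the blind forecast of 15.0 kcal/mol for the barrier in electronic energy above the separated molecules at ωB97X-D/def2-TZVP//B3LYP-D3(BJ)/def2-SVP in the gas phase came out 3.7 kcal/mol too high.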